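In `[F:8][C:2][F:4].FC(F)(F)[C:1]#[C:5]Oc1ccccc1>>FC(F)(F)[C:1]1=[C:5](Oc2ccccc2)[C@@:2]1([F:8])[F:4]`, the bonds to be made are C2-C1 and C2-C5, and no bond is drawn as breaking. The step drawn here, read from left to right, is an addition of a singlet carbene to an alkyne (a cyclopropene forms).

The carbene is a single carbon, C2, with two bonds in the drawing, one to the fluorine atom F8 and one to the fluorine atom F4; it carries no hydrogen and no carbon substituent. The alkyne has its triple bond between C1 and C5, and neither of these carbons bears a hydrogen. C1 carries a trifluoromethyl group, attached through that group's carbon. C5 carries a phenoxy group, attached through oxygen, and this oxygen links C5 to a benzene ring with no further substituent. The two alkyne carbons are therefore unlike as drawn, and the two new bonds at C2 end at different carbons. In the product, C1, C5 and C2 make up a three-membered ring. C1-C5 is a double bond in that ring, where the alkyne had a triple bond. C2 is the saturated ring carbon, with four single bonds, two of them to fluorine and two to the former alkyne carbons.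

The geometries are those optimised in the gas phase, and a solvent model enters by single-point energies on them; barriers are told in electronic energy, at B3LYP-D3(BJ)/def2-SVP; each barrier stands above the separated molecules. This step's barrier stands at 2.4 kcal/mol in the gas phase and at 3.7 kcal/mol in a conductor-like polarizable continuum model of acetonitrile; the shift with the change of medium is +1.3 kcal/mol. With 101 steps of this class counted, eight of ten shifts lie from +0.9 kcal/mol to +1.7 kcal/mol, around a median of +1.3 kcal/mol; this step belongs to those counted and lies within that span. Turning to a further step of this class, the barrier in the conductor-like model of acetonitrile is estimated as the one in the gas phase plus 1.3 kcal/mol; the margin that goes with the estimate is 0.4 kcal/mol, the farthest that the span runs from its median; what the margin covers is the shift's spread among the counted steps, not a model's error. Put to this step, the rule gives 2.4 kcal/mol plus 1.3 kcal/mol, or 3.7 kcal/mol: to the tenth the barrier computed in the conductor-like model of acetonitrile; had nothing been added, 1.3 kcal/mol would lie between the two.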